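In the azide `Clc1ccccc1[N:5]=[N+:8]=[N-:9]`, N5 carries a benzene ring with a chlorine on the carbon next to the point of attachment, and N9 is the bare end of the chain. In `O=C1NC(=O)[CH:7]=[CH:6]1`, C6 and C7 each stand next to a carbonyl group of the five-membered ring. N5-C6 and N9-C7 form, and C6-C7 and N5-N8 drop to single bonds, giving `O=C1NC(=O)[C@@H:7]2[N:9]=[N:8][N:5](c3ccccc3Cl)[C@H:6]12`.

As drawn, from left to right, this step is a 1,3-dipolar cycloaddition of an azide to an alkene.

How high should the barrier be? The forecaster reasoned that the two carbonyl groups would drain electron density from C6 and C7 and bring the empty orbital of the alkene low. It expected the filled orbital of the azide to lie high on N9 and N5. It thought that the chlorophenyl ring would weaken that match slightly. It reasoned that the locked ring of the alkene would reduce the distortion needed to reach the transition state. From all this the forecaster concluded that the barrier should sit below that of an azide adding to an unactivated alkene.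

How much energy should the step release? The forecaster reasoned that one carbon-carbon pi bond and one nitrogen-nitrogen pi bond would give way to two carbon-nitrogen sigma bonds. It expected this exchange to release energy. It judged that the new five-membered ring would cost comparatively little.

Now the height of the saddle point. What follows is electronic energy at ωB97M-V/def2-TZVP on geometries from B3LYP-D3(BJ)/def2-SVP in the gas phase, with each barrier counted from the separated molecules, wherever nothing else is named. This step has a barrier of 12.8 kcal/mol above the separated molecules, in electronic energy at ωB97M-V/def2-TZVP//B3LYP-D3(BJ)/def2-SVP in the gas phase. The blind forecast of 15.0 kcal/mol for the barrier in electronic energy above the separated molecules at ωB97M-V/def2-TZVP//B3LYP-D3(BJ)/def2-SVP in the gas phase came out 2.2 kcal/mol too high.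

What does each kind of energy make of that saddle point? Zero-point energy comes in with a barrier of 13.8 kcal/mol above the separated molecules, in electronic energy with zero-point energy at ωB97M-V/def2-TZVP//B3LYP-D3(BJ)/def2-SVP in the gas phase.

The enthalpy of activation is the gap in enthalpy between the saddle point and the separated molecules, with zero-point and thermal energy and the pressure-volume term included. The calculation finds a barrier of 13.2 kcal/mol above the separated molecules, in enthalpy at ωB97M-V/def2-TZVP//B3LYP-D3(BJ)/def2-SVP in the gas phase. At B3LYP-D3(BJ)/def2-SVP in the gas phase, enthalpy in place of electronic energy moves the barrier, counted from the separated molecules, by 0.4 kcal/mol: the two values count as about the same.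

Free energy is the next kind, and it brings a barrier of 27.3 kcal/mol above the separated molecules, in free energy (harmonic, 1 atm) at ωB97M-V/def2-TZVP//B3LYP-D3(BJ)/def2-SVP in the gas phase. At B3LYP-D3(BJ)/def2-SVP in the gas phase, free energy (harmonic, 1 atm) in place of electronic energy raises the barrier, counted from the separated molecules, by 14.5 kcal/mol. Treating the low modes after Grimme yields a barrier of 27.8 kcal/mol above the separated molecules, in free energy (low modes after Grimme, 1 atm) at ωB97M-V/def2-TZVP//B3LYP-D3(BJ)/def2-SVP in the gas phase.

The standard state remains. The harmonic treatment now stands at a barrier of 25.4 kcal/mol above the separated molecules, in free energy (harmonic, 1 M) at ωB97M-V/def2-TZVP//B3LYP-D3(BJ)/def2-SVP in the gas phase. The low-mode treatment arrives at a barrier of 25.9 kcal/mol above the separated molecules, in free energy (low modes after Grimme, 1 M) at ωB97M-V/def2-TZVP//B3LYP-D3(BJ)/def2-SVP in the gas phase.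

Where does the step lead? The two sides differ by a reaction energy of -30.0 kcal/mol between the separate, relaxed molecules of the two sides, in electronic energy at ωB97M-V/def2-TZVP//B3LYP-D3(BJ)/def2-SVP in the gas phase. The blind forecast of -31.0 kcal/mol for the reaction energy in electronic energy between the separate, relaxed molecules of the two sides at ωB97M-V/def2-TZVP//B3LYP-D3(BJ)/def2-SVP in the gas phase came out 1.0 kcal/mol too low, which counts as a hit. The path spans a reaction energy of -22.4 kcal/mol between the minima at the two ends of the path, in electronic energy at ωB97M-V/def2-TZVP//B3LYP-D3(BJ)/def2-SVP in the gas phase. The geometry level has a reaction energy of -15.9 kcal/mol between the minima at the two ends of the path, in electronic energy at B3LYP-D3(BJ)/def2-SVP in the gas phase.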